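Notes on `CC(=O)[C:8]#[N+:7][S-:4].CCC[C:1]#[N:2]>>CCC[c:1]1[s:4][n:7][c:8](C(C)=O)[n:2]1`: the new bonds to make are C8-N2 and S4-C1, and no bond has to be broken outright.

The step drawn here, read from left to right, is a 1,3-dipolar cycloaddition of a nitrile sulfide to a nitrile.

The left-hand partner is an open chain: an acetyl group, then C8, a triple bond to N7, then S4 at the end. N7 carries the formal plus charge and S4 the formal minus charge. The acetyl group is attached to C8 through its carbonyl carbon, so C8 has no hydrogen. The other partner is a plain nitrile: C1 triple-bonded to N2, with a straight propyl chain on C1 and no substituent on N2. On the product side, both partners are joined in one five-membered ring of one sulfur, two nitrogens and two carbons, and no formal charges remain. Going round from sulfur, the ring reads S4, N7, C8, N2, C1, and back to S4. C8-N7 is a triple bond on the left and a double bond in a Kekulé drawing of the ring, and the same goes for N2-C1.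

The geometries come from B3LYP-D3(BJ)/def2-SVP and stay the same at both levels; all energies are electronic energies in the gas phase; reaction energies are differences between the separate, relaxed molecules of the two sides. This step's reaction energy is -53.1 kcal/mol at M06-2X/def2-TZVP and -58.6 kcal/mol at ωB97M-V/def2-TZVP: the reaction energy shifts by -5.5 kcal/mol. Within the class, over 61 counted steps, the median shift is -5.0 kcal/mol and eight of ten fall between -5.6 kcal/mol and -4.2 kcal/mol; this step is among those counted and lies inside that span. For a further step of this class, its reaction energy at M06-2X/def2-TZVP less 5.0 kcal/mol stands for the one at ωB97M-V/def2-TZVP; the margin is 0.8 kcal/mol (how far the span above reaches from its median); that margin is on the change of level alone. For this step the rule yields -53.1 kcal/mol less 5.0 kcal/mol, that is -58.1 kcal/mol; at ωB97M-V/def2-TZVP the calculation gives -58.6 kcal/mol, 0.5 kcal/mol away, inside the margin.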